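In `CO[C:2](=O)[C@@:5]1(C)[CH:7]=[CH:4][CH:8]=[C:3]1CC#N>>CO[C:2](=O)[C@@H:7]1[C:5](C)=[C:3](CC#N)[CH:8]=[CH:4]1`, the bond C2-C7 has to be made and the bond C2-C5 has to be broken. As drawn, from left to right, this step is a [1,5]-sigmatropic shift of an acyl group around a cyclopentadiene ring. C2 is the carbonyl carbon of a methyl ester, and its carbonyl oxygen and methoxy oxygen stay on it throughout, so the ester group passes whole from one ring carbon to another. The reactant, `CO[C:2](=O)[C@@:5]1(C)[CH:7]=[CH:4][CH:8]=[C:3]1CC#N`, has a ring of five carbons, running C5, C7, C4, C8, C3 and back to C5. C5 is its one saturated ring carbon. It is quaternary, bearing the ester group through C2, a methyl group and the ring neighbours C7 and C3, and it is a stereocentre. The two ring double bonds of the reactant are C7-C4 and C8-C3, and the single bond C4-C8 links them. C7, C4 and C8 each carry one hydrogen. C3 carries a cyanomethyl group, a methylene joined to the cyano group, and neither the methylene nor the cyano group has a bond on the list of changes. The ring neighbours of C5 are thus C3, with its side chain, and C7, with its hydrogen, and the new bond from C2 goes to C7. Within the ring, C5-C3 rises to a double bond and C4-C8 rises to a double bond, and C7-C4 and C8-C3 each drop to a single bond. In the product, `CO[C:2](=O)[C@H:7]1[CH:4]=[CH:8][C:3](CC#N)=[C:5]1C`, C7 is the saturated ring carbon and the new stereocentre, bearing the ester group and one hydrogen, and C5, with its methyl group, and C3, with its cyanomethyl group, are the two ends of a tetrasubstituted double bond. Both barriers are electronic energies in the gas phase, counted from the reactant at its lowest located minimum, on geometries from B3LYP-D3(BJ)/def2-SVP. This step's barrier is 29.8 kcal/mol at B3LYP-D3(BJ)/def2-SVP and 30.4 kcal/mol at B3LYP-D3(BJ)/def2-TZVP: it moves by +0.6 kcal/mol. Among the 136 steps of its class computed alike the median move is +0.3 kcal/mol; between -0.4 kcal/mol and +0.8 kcal/mol lie eight of ten: this step lies inside that span. A small median move, +0.3 kcal/mol: what counts on a next step of this class computed alike is the allowance, 0.7 kcal/mol around the barrier at B3LYP-D3(BJ)/def2-SVP with the median added: it held in eight of ten or more of these steps. On this step itself 29.8 kcal/mol with the median added gives 30.1 kcal/mol, 0.3 kcal/mol from the 30.4 kcal/mol at B3LYP-D3(BJ)/def2-TZVP: within that allowance; with nothing added the two barriers lie 0.6 kcal/mol apart; this step is itself among the 136 steps counted.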